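`C=C/[CH:2]=[N+:5](/C)[O-:3].C1COC(C[C:1]#[CH:6])O1`

C2 in `C=C/[CH:2]=[N+:5](/C)[O-:3]` carries a vinyl group and a double bond to N5, and N5 carries a methyl group and O3. In `C1COC(C[C:1]#[CH:6])O1` the triple bond C1-C6 ends in a hydrogen on C6, while C1 carries a methylene group that leads to a cyclic acetal. The product as drawn is `C=C[C@H:2]1[N:5](C)[O:3][CH:6]=[C:1]1CC1OCCO1`.

The step drawn here, read from left to right, is a 1,3-dipolar cycloaddition of a nitrone to an alkyne.

C2-C1 and O3-C6 are the two new bonds, and C2-N5 drops to a single bond. The new ring holds C2, C1, C6, O3 and N5.

What would one expect from these groups? One would expect an ordinary unactivated terminal alkyne, since the acetal should stand too far from the triple bond to act as more than a neutral substituent. The forecaster reasoned that the vinyl group would stabilise the nitrone and raise the barrier slightly. The forecaster judged that joining C2 to the substituted carbon C1 would be the less favourable orientation, and it expected a barrier somewhat above the best case for a nitrone and an alkyne. The forecaster argued that trading pi bonds for two new sigma bonds should make the step run strongly downhill. It expected the lost vinyl conjugation and the weak nitrogen-oxygen bond of the product to temper that gain.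

How high is the saddle point? Energies are given in electronic energy at ωB97M-V/def2-TZVP//B3LYP-D3(BJ)/def2-SVP in the gas phase and a barrier is counted from the separated molecules, unless something else is named. The climb from the two molecules comes to a barrier of 13.6 kcal/mol at ωB97M-V/def2-TZVP//B3LYP-D3(BJ)/def2-SVP in the gas phase, in electronic energy, above the separated molecules. The blind forecast of 17.0 kcal/mol for the barrier in electronic energy above the separated molecules at ωB97M-V/def2-TZVP//B3LYP-D3(BJ)/def2-SVP in the gas phase proved 3.4 kcal/mol too high.

What happens to that figure with another kind of energy? Zero-point energy is the vibrational energy that a molecule keeps even at absolute zero. With that term comes a barrier of 14.8 kcal/mol at ωB97M-V/def2-TZVP//B3LYP-D3(BJ)/def2-SVP in the gas phase, in electronic energy with zero-point energy, above the separated molecules. Enthalpy brings a barrier of 14.3 kcal/mol at ωB97M-V/def2-TZVP//B3LYP-D3(BJ)/def2-SVP in the gas phase, in enthalpy, above the separated molecules. The step to free energy gives a barrier of 27.7 kcal/mol at ωB97M-V/def2-TZVP//B3LYP-D3(BJ)/def2-SVP in the gas phase, in free energy (harmonic, 1 atm), above the separated molecules. The treatment of the low modes then gives a barrier of 28.7 kcal/mol at ωB97M-V/def2-TZVP//B3LYP-D3(BJ)/def2-SVP in the gas phase, in free energy (low modes after Grimme, 1 atm), above the separated molecules. A change of standard state gives a barrier of 25.8 kcal/mol at ωB97M-V/def2-TZVP//B3LYP-D3(BJ)/def2-SVP in the gas phase, in free energy (harmonic, 1 M), above the separated molecules and a barrier of 26.8 kcal/mol at ωB97M-V/def2-TZVP//B3LYP-D3(BJ)/def2-SVP in the gas phase, in free energy (low modes after Grimme, 1 M), above the separated molecules.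

What do other levels make of the same saddle point? Level after level on the same structures (the saddle point and the minima on both sides, from B3LYP-D3(BJ)/def2-SVP), the barrier in electronic energy above the separated molecules in the gas phase reads 9.1 kcal/mol at B3LYP-D3(BJ)/def2-SVP, 13.5 kcal/mol at M06-2X/6-311+G(d,p), 10.3 kcal/mol at M06-2X/6-31G(d) and 13.6 kcal/mol at ωB97M-V/def2-TZVP. Now the shifts against the geometry's own level. Going from B3LYP-D3(BJ)/def2-SVP to M06-2X/6-31G(d)//B3LYP-D3(BJ)/def2-SVP, in electronic energy in the gas phase, raises the barrier, counted from the separated molecules, by 1.2 kcal/mol, and going from B3LYP-D3(BJ)/def2-SVP to M06-2X/6-311+G(d,p)//B3LYP-D3(BJ)/def2-SVP, in electronic energy in the gas phase, raises the barrier, counted from the separated molecules, by 4.4 kcal/mol.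

Where does the step lead? The step ends at a -46.1 kcal/mol reaction energy at ωB97M-V/def2-TZVP//B3LYP-D3(BJ)/def2-SVP in the gas phase, in electronic energy, between the separate, relaxed molecules of the two sides. The blind forecast of -38.0 kcal/mol for the reaction energy in electronic energy between the separate, relaxed molecules of the two sides at ωB97M-V/def2-TZVP//B3LYP-D3(BJ)/def2-SVP in the gas phase proved 8.1 kcal/mol too high. The path shows a -39.0 kcal/mol reaction energy at ωB97M-V/def2-TZVP//B3LYP-D3(BJ)/def2-SVP in the gas phase, in electronic energy, between the minima at the two ends of the path. The same path shows a -34.7 kcal/mol reaction energy at B3LYP-D3(BJ)/def2-SVP in the gas phase, in electronic energy, between the minima at the two ends of the path.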